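Trust only the drawing at the start: `[CH3:4][OH:5].COc1cccc([C:6](C(F)F)=[O:9])c1>>[CH2:4]=[O:5].COc1cccc([C@H:6](C(F)F)[OH:9])c1`. C6 carries a difluoromethyl group and a benzene ring, and that ring has a methoxy group meta to C6. O9 is double-bonded to C6. C4 carries O5 and three hydrogens, H4 among them, and O5 carries H5. Two bonds form, H4-C6 and H5-O9, and two break, H4-C4 and O5-H5, all in the same step. C4-O5 rises to a double bond and C6-O9 drops to a single bond. As drawn, from left to right, this step is an uncatalysed transfer of two hydrogens from an alcohol to a carbonyl group.

The forecaster reasoned that a transfer with no metal or acid present would be costly. The alcohol should be a poor hydride donor, and the difluoromethyl group should make C6 a good acceptor. The forecaster reasoned that the new carbonyl compound would be a poor product, and that this uphill step would push the transition state toward the middle of the path. The forecaster expected H5-O9 to change before H4-C4, since moving a proton between two oxygens should be cheap. The forecaster pictured a path in two stages through one saddle point.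

All of that needs checking. Barriers are counted from the complex of the two partners; unless something else is named they are given in electronic energy, in the gas phase, at B3LYP-D3(BJ)/def2-SVP. Bond orders are Wiberg bond orders in the IAO basis.

How far does H4 stand from C6, and H5 from O9? 5% into the stretch of the path in which the bonds change, the electronic energy at B3LYP-D3(BJ)/def2-SVP in the gas phase stands at 12.5 kcal/mol above the complex of the two partners; H4-C6 is 1.93 Å long (bond order 0.05), H5-O9 is 1.60 Å long (0.11), H4-C4 is 1.11 Å long (0.90), O5-H5 is 0.97 Å long (0.76).

Where on the path does the transition state lie? The transition state lies at 48% of the stretch of the path in which the bonds change. The blind forecast that the transition state would be central holds: judged by how far the bond changes have come, the transition state is central.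

How high is that transition state? The calculation gives a barrier of 33.0 kcal/mol in electronic energy above the complex of the two partners at B3LYP-D3(BJ)/def2-SVP in the gas phase, beside a barrier of 37.3 kcal/mol in electronic energy above the complex of the two partners at ωB97M-V/def2-TZVP//B3LYP-D3(BJ)/def2-SVP in the gas phase. The blind forecast of 40.0 kcal/mol for the barrier in electronic energy above the complex of the two partners at B3LYP-D3(BJ)/def2-SVP in the gas phase was 7.0 kcal/mol too high.

Has H4 gone as far in leaving C4 as in reaching C6? H4-C4 and H4-C6 are about equally far along at the transition state. And H5, between O5 and O9? H5-O9 and O5-H5 are about equally far along at the transition state.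

Do H5-O9 and H4-C6 change one after the other, or in step? Along the path H5-O9 and H4-C6 change together. As for the sequence, the blind forecast that H5-O9 would change before H4-C4 along the path stays open: the calculation does not settle it. Concerning the shape of the path, the forecast that the path would run in two stages does not hold: the path runs in one stage.

What remains of H4-C4 and O5-H5 further along? 73% into the stretch of the path in which the bonds change, the electronic energy at B3LYP-D3(BJ)/def2-SVP in the gas phase stands at 23.6 kcal/mol above the complex of the two partners; H4-C6 is 1.12 Å long (bond order 0.78), H5-O9 is 0.99 Å long (0.73), H4-C4 is 1.65 Å long (0.13), O5-H5 is 1.55 Å long (0.14). The point at 73% of that stretch is not the path's end: its energy stands 18.3 kcal/mol above the minimum at the product end of the path. The step has a reaction energy in electronic energy between the minima at the two ends of the path at B3LYP-D3(BJ)/def2-SVP in the gas phase that comes to 5.3 kcal/mol.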